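For the bonds to be made and broken, start from the drawing: `[CH2:1]=[O+:4][O-:6].C[C:2](C)=[CH2:9]>>C[C:2]1(C)[CH2:1][O:4][O:6][CH2:9]1`. As drawn, from left to right, this step is a 1,3-dipolar cycloaddition of a carbonyl oxide to an alkene. On the left stand two separate molecules. One is the carbonyl oxide `[CH2:1]=[O+:4][O-:6]`, a chain of three heavy atoms, C1, O4 and O6, drawn with a plus charge on O4 and a minus charge on O6. The other is the alkene `[CH2:9]=[C:2](C)C`, with its double bond between C2 and C9. Two bonds have to be made: C1-C2 joins the methylene end of the carbonyl oxide to the alkene carbon C2, and O6-C9 joins the terminal oxygen to the methylene end of the alkene. Nothing has to be cut outright. C1-O4 drops to a single bond, and C2-C9 drops to a single bond. C2 carries two methyl groups, while C1 and C9 each carry two hydrogens. On the right stands one molecule, `C[C:2]1(C)[CH2:1][O:4][O:6][CH2:9]1`, a ring of five atoms, three of them carbon and two oxygen. The plus and minus charges on O4 and O6 are gone there. Energies, geometries and harmonic frequencies alike come from B3LYP-D3(BJ)/def2-SVP, gas phase; each reaction energy is the difference between the separate, relaxed molecules of the two sides: what the product side has, less what the reactant side has; the class is one in which two molecules become one; each species counts as an ideal gas at 1 atm, 298.15 K. A correction of +18.2 kcal/mol leads from this step's reaction energy of -64.9 kcal/mol in electronic energy to -46.7 kcal/mol in free energy. The entropy term alone comes to +14.2 kcal/mol: the product is one molecule where two moved and turned freely, and that motion is now vibration; the remaining +4.0 kcal/mol of the correction comes from zero-point energy and thermal enthalpy. Across all classes, over 22,021 computed steps in which two molecules become one (none larger than 28 non-hydrogen atoms), the corrections centre on a median of +18.1 kcal/mol, with four in five between +16.1 kcal/mol and +19.7 kcal/mol; where no class is known, add 18.1 kcal/mol to the electronic reaction energy and keep a margin of 2.0 kcal/mol. The margin is too narrow for some kinds of joining, though, whose correction is only about 15 kcal/mol. In this class by itself 241 steps are counted: a median correction of +17.9 kcal/mol, with four in five from +17.2 kcal/mol to +18.6 kcal/mol; this step lies inside that range. To estimate the reaction energy in free energy of a further step of this class, add 17.9 kcal/mol to its electronic reaction energy and allow 0.7 kcal/mol, that range's farthest reach from its median; what the margin covers is the correction's spread, not the error of a reaction energy. The coarser rule, worked on this step, gives -46.8 kcal/mol where the calculation has -46.7 kcal/mol: 0.1 kcal/mol apart, inside the coarser rule's margin of 2.0 kcal/mol. With the class known, -64.9 kcal/mol plus 17.9 kcal/mol comes to -47.0 kcal/mol, which leaves 0.3 kcal/mol to the computed -46.7 kcal/mol, inside the class's margin of 0.7 kcal/mol; on this step the rule by the count of molecules is the closer of the two.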